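The forecaster thought first of the silicon atom that carries two methoxy groups and nothing else. Here is the step, with labels on the reacting atoms: `CO[Si:1]OC.C[SiH:9](C)C>>CO[SiH:1](OC)[Si:9](C)(C)C`. As drawn, from left to right, this step is an insertion of a silylene into the Si-H bond of a hydrosilane. The silylene in this step bears two groups bonded through oxygen on its silicon. Partner A is `CO[Si:1]OC`, which bears Si1, and partner B is `C[SiH:9](C)C`, which bears H9 and Si9.

Before anything else, read the drawing with me. Si1 has two oxygen neighbours and no other substituent. Si9 carries three methyl groups and H9. Two bonds form, Si1-Si9 and Si1-H9, and one bond breaks, Si9-H9.

Now, what would you reason from those structures alone? The forecaster reasoned that oxygen lone pairs on the methoxy groups would feed the empty orbital on Si1 and blunt its electrophilic appetite. It concluded that this blunting should raise the barrier, and it guessed a figure for the height above the separated molecules. The forecaster pictured Si1 accepting electron density from the Si9-H9 bond, with its lone pair then swinging in to bind Si9. H9 was expected to bridge both silicon atoms at the transition state. What about the lengths at that point? The forecaster expected Si9-H9 to be stretched from its normal length, and it expected the forming Si1-H9 bond to be still longer than a normal bond of that kind. It guessed a figure for each of them. The forecaster judged the transition state central, from the partly formed bonds set against the barrier.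

Now turn to the calculation, and begin with the saddle point itself. What kind of point is it? The calculation locates one with a single imaginary frequency of 374i cm-1, and along the path the bonds change in one stage.

Take the bond that is being lost. Its computed path runs from Si9-H9 at 1.50 Å at the reactant end of the path to Si9-H9 at 1.74 Å at the transition state. The forecast of 1.60 Å for Si9-H9 is 0.14 Å shorter than the calculated value.

What about the new bond to the same hydrogen? The optimised structures have Si1-H9 at 1.51 Å at the product end of the path and Si1-H9 at 1.77 Å at the transition state. The forecast of 1.68 Å for Si1-H9 is 0.09 Å shorter than the calculated value and counts as a hit. Put the two bonds to H9 side by side, and you get this: Si1-H9 at the transition state, 1.77 Å, and Si9-H9, 1.74 Å, are about the same.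

That leaves the contact between the two silicon atoms. For it you have Si1-Si9 at 2.44 Å at the transition state and Si1-Si9 at 2.33 Å at the product end of the path.

Which of these motions carries the saddle point's mode? Si9-H9 makes up 60% of the stretching of the three forming and breaking bonds in the imaginary mode, Si1-H9 makes up 27% of the stretching of the three forming and breaking bonds in the imaginary mode, and Si1-Si9 makes up 13% of the stretching of the three forming and breaking bonds in the imaginary mode.

Next comes the question of energy, and you need the ground rules for it: barriers are counted from the separated molecules; unless something else is named they are given in electronic energy, in the gas phase, at ωB97M-V/def2-TZVP//B3LYP-D3(BJ)/def2-SVP. What does it cost to bring the two partners into their saddle-point shapes? The 5.1 kcal/mol of electronic energy to distort partner A, the 30.7 kcal/mol of electronic energy to distort partner B and the electronic interaction energy of -12.1 kcal/mol between them add up to the barrier of 23.7 kcal/mol in electronic energy above the separated molecules at B3LYP-D3(BJ)/def2-SVP in the gas phase.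

Does the surrounding medium matter for this climb? Going from the gas phase to the SMD (solvation model based on density) continuum model of acetonitrile at B3LYP-D3(BJ)/def2-SVP, in electronic energy, moves the barrier, counted from the separated molecules, by 0.1 kcal/mol, which counts as about the same. A second case stands beside it: going from the gas phase to the SMD (solvation model based on density) continuum model of toluene at B3LYP-D3(BJ)/def2-SVP, in electronic energy, moves the barrier, counted from the separated molecules, by 0.4 kcal/mol, which counts as about the same.

And what of the two ends of the step? Between them the calculation places a reaction energy of -24.9 kcal/mol in electronic energy between the separate, relaxed molecules of the two sides at ωB97M-V/def2-TZVP//B3LYP-D3(BJ)/def2-SVP in the gas phase.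

So how high is the barrier itself, when you ask several methods? The barrier in electronic energy above the separated molecules in the gas phase, always with the saddle point and the minima on both sides as optimised at B3LYP-D3(BJ)/def2-SVP, comes to 23.7 kcal/mol at B3LYP-D3(BJ)/def2-SVP, 24.3 kcal/mol at B3LYP-D3(BJ)/6-31G(d), 23.5 kcal/mol at B3LYP-D3(BJ)/def2-TZVP, 23.2 kcal/mol at M06-2X/def2-TZVP and 23.8 kcal/mol at ωB97M-V/def2-TZVP. The blind forecast of 9.0 kcal/mol for the barrier in electronic energy above the separated molecules at ωB97M-V/def2-TZVP//B3LYP-D3(BJ)/def2-SVP in the gas phase lies 14.8 kcal/mol under the calculated value.

One question remains, the look of the transition state. For that you need one more convention: the charges are IAO charges and the bond orders are of Wiberg's kind, in the IAO basis, at B3LYP-D3(BJ)/def2-SVP. At the saddle point you find Si1-Si9 with a bond order of 0.61 at the transition state, Si1-H9 with a bond order of 0.51 and Si9-H9 with a bond order of 0.36. How far have the bonds come? Si1-Si9 stands at 67% of its change in bond order, Si1-H9 stands at 59% of its change in bond order, and Si9-H9 stands at 60% of its change in bond order. The three forming and breaking bonds have made 62% of their change in bond order on average, and the structure has a synchronicity of 0.96 at the transition state. The blind forecast that the transition state would be central does not hold: the transition state is late.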